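`O=c1o[cH:3][c:6](C(F)(F)F)[cH:4][cH:5]1.[CH:7]#[CH:2]>>O=C1O[C@@H:3]2[C:6](C(F)(F)F)=[CH:4][C@H:5]1[CH:7]=[CH:2]2`

`O=c1o[cH:3][c:6](C(F)(F)F)[cH:4][cH:5]1.c1ccc([C:2]#[CH:7])nc1>>O=C1O[C@@H:3]2[C:6](C(F)(F)F)=[CH:4][C@H:5]1[CH:7]=[C:2]2c1ccccn1`

Each of the two reactions drawn here, read from left to right, is a Diels-Alder reaction of a 2-pyrone with an alkyne.

In the hydrogen member and in the 2-pyridyl member alike, the diene is the same pyrone, a six-membered lactone ring bearing a trifluoromethyl group. Its ring runs from the carbonyl carbon through the ring oxygen to C3, C6, C4 and C5, and back to the carbonyl carbon; the trifluoromethyl group stands on C6, and C3, C4 and C5 each carry a hydrogen. The second partner is an alkyne with a triple bond between C7 and C2, and C7 carries a hydrogen in both members. Two bonds form in each reaction: C5-C7 joins the ring carbon next to the carbonyl carbon to one alkyne carbon, and C3-C2 joins the ring carbon next to the ring oxygen to the other. No bond breaks as drawn. Within the pyrone, C6-C3 and C5-C4 drop to single bonds and C4-C6 rises to a double bond. C7-C2, a triple bond in the alkyne, is a double bond in the product. The one group that differs stands on C2: a hydrogen in the hydrogen member, and in the 2-pyridyl member a 2-pyridyl ring, attached through its carbon next to the ring nitrogen. C2 is thus an atom that gains a bond, namely C3-C2. Each product is a bridged bicyclic lactone with C3 and C5 as bridgeheads, linked by three bridges: the ring oxygen with the carbonyl carbon, C6 with C4, and C2 with C7. The trifluoromethyl group stays on C6 in both products, and C2 keeps the group it carried in the alkyne.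

No structure is optimised anew for either level: the geometries are those of B3LYP-D3(BJ)/def2-SVP; all barriers here are electronic energies in the gas phase; a gap is called only where it is larger than 1.0 kcal/mol; for either member a barrier is the height above the separated molecules.

The barriers at B3LYP-D3(BJ)/def2-SVP are 18.4 kcal/mol for the hydrogen member and 14.1 kcal/mol for the 2-pyridyl member; the gap is 4.3 kcal/mol, and the lower barrier is the 2-pyridyl member's.

For the hydrogen member the barrier at ωB97M-V/def2-TZVP is 22.6 kcal/mol, for the 2-pyridyl member it is 19.6 kcal/mol, a gap of 3.0 kcal/mol with the 2-pyridyl member as the lower.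

Going from B3LYP-D3(BJ)/def2-SVP to ωB97M-V/def2-TZVP, the barrier of the hydrogen member moves by +4.2 kcal/mol, that of the 2-pyridyl member by +5.5 kcal/mol: the gap (the 2-pyridyl member's barrier less the hydrogen member's) goes from -4.3 kcal/mol to -3.0 kcal/mol and so moves by 1.3 kcal/mol.

With 533 pairs of 315 reactions of this class counted, a single barrier moves by a median of 4.6 kcal/mol, the gap of a pair by a median of 0.6 kcal/mol, signs left aside; eight of ten gaps stay within 1.4 kcal/mol; where the gap is called at B3LYP-D3(BJ)/def2-SVP, in 344 pairs, the order holds at ωB97M-V/def2-TZVP in 251, turns in 14 and is too close to call in 79; this pair is one of those counted.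

With a further pair of the class in view, the gap at B3LYP-D3(BJ)/def2-SVP carries over to ωB97M-V/def2-TZVP as it is, within 1.4 kcal/mol in eight cases of ten; a single barrier is another matter: its median move, 4.6 kcal/mol, is at least twice the gap's, 0.6 kcal/mol; none of these numbers says how accurate either level is.

With 1.3 kcal/mol, the move of this pair's gap lies within the allowance of 1.4 kcal/mol; the pair's order holds: the 2-pyridyl member has the lower barrier at B3LYP-D3(BJ)/def2-SVP and at ωB97M-V/def2-TZVP.

How often such an estimate holds was counted on some computed cases of the class; for further cases it may hold less often.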